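`COC(=O)O[C:7]1=[CH:1][C@H:3](c2ccccc2)[N:9]=[N:8][CH2:2]1>>COC(=O)O[C:7](/[CH:1]=[CH:3]\c1ccccc1)=[CH2:2].[N:9]#[N:8]`

`O=C[C:7]1=[CH:1][C@H:3](c2ccccc2)[N:9]=[N:8][CH2:2]1>>O=C[C:7](/[CH:1]=[CH:3]\c1ccccc1)=[CH2:2].[N:9]#[N:8]`

Each of the two reactions drawn here, read from left to right, is a retro-Diels-Alder loss of dinitrogen from a 3,6-dihydropyridazine to a diene.

The single change between the two structures is the group on C7: the methoxycarbonyloxy member carries a methoxycarbonyloxy group, bonded to C7 through an oxygen atom, and the formyl member carries a formyl group, bonded to C7 through its carbon atom. Everything else in the two drawings is identical. Each reactant is a six-membered ring with two adjacent nitrogen atoms and one carbon-carbon double bond. Going round the ring, the atoms are C7, C1, C3, N9, N8 and C2, and C2 closes back onto C7. C1-C7 is the ring double bond, N8-N9 is the nitrogen-nitrogen double bond, C2 is a methylene carbon, and C3 bears a phenyl group and one hydrogen. In both reactions C3-N9 and C2-N8 break, and the ring opens. C3-C1 rises to a double bond, C7-C2 rises to a double bond, C1-C7 drops to a single bond, and N8-N9 rises to a triple bond. The varied group therefore sits on an atom that neither forms nor breaks a bond; C7 is directly bonded to C2, which loses its bond to N8, and its own bonds to C1 and C2 change order. Two products leave each reaction: dinitrogen, made of N8 and N9, and an open-chain diene with C2 as its methylene end, the varied group still on C7, and the phenyl group on C3, cis to C7 across C1-C3.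

A gap is called only where it is larger than 1.0 kcal/mol; either member's barrier starts from the reactant at its lowest located minimum; the energies at both levels rest on the geometries optimised at B3LYP-D3(BJ)/def2-SVP; the numbers compared are electronic energies in the gas phase. At B3LYP/def2-SVP, the methoxycarbonyloxy member has a barrier of 10.0 kcal/mol and the formyl member one of 7.7 kcal/mol: the two lie 2.3 kcal/mol apart, and the formyl member has the lower barrier. The methoxycarbonyloxy member's barrier stands at 9.9 kcal/mol and the formyl member's at 7.0 kcal/mol at B3LYP-D3(BJ)/def2-SVP: the formyl member has the lower one, by 2.9 kcal/mol. Set against B3LYP/def2-SVP, B3LYP-D3(BJ)/def2-SVP moves the methoxycarbonyloxy member's barrier by -0.1 kcal/mol and the formyl member's by -0.7 kcal/mol; the gap between the two, counted as the formyl member's barrier less the methoxycarbonyloxy member's, changes from -2.3 kcal/mol to -2.9 kcal/mol, by 0.6 kcal/mol. Across 315 counted pairs of 253 reactions in this class, by size, the median move is 0.4 kcal/mol for a barrier and 0.3 kcal/mol for a gap, and eight gaps of ten move by 0.8 kcal/mol or less; where the gap is called at B3LYP/def2-SVP, in 159 pairs, the order holds at B3LYP-D3(BJ)/def2-SVP in 128, turns in 1 and is too close to call in 30; this pair is among those counted. Where a further pair of the class comes in, the estimate of the gap at B3LYP-D3(BJ)/def2-SVP is the gap at B3LYP/def2-SVP, to within 0.8 kcal/mol in eight cases of ten; against a gap's 0.3 kcal/mol, a barrier's own median move is 0.4 kcal/mol: more, but not twice as much; what is counted is how the change of level carries through a pair, not the error of either level. For this pair the gap's move is 0.6 kcal/mol: within the 0.8 kcal/mol of eight in ten; the order of the two holds, with the formyl member the lower at B3LYP/def2-SVP as at B3LYP-D3(BJ)/def2-SVP.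

How often such an estimate holds was counted on some computed cases of the class; for further cases it may hold less often.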